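The reactant `[H]/[N:9]=[C:1]1\[CH:4]=[CH:2]N\[C:5]1=N\[H]` is a five-membered ring made up of one nitrogen and four carbons. C5 is bonded to the ring nitrogen and to C1, and it carries an exocyclic imine group. C1, its neighbour, carries a second exocyclic imine, whose nitrogen is N9, and is joined on its other side to C4. C4 and C2 share the ring's only drawn double bond, and C2 is attached to the ring nitrogen. In the product `[H]/N=[C:5]1/N[CH:2]1[CH:4]=[C:1]=[NH:9]` the bond C5-C1 breaks and the bond C5-C2 forms. C5, C2 and the ring nitrogen then make up a three-membered ring, with the imine on C5 kept. C4, C1 and N9 hang from C2 as a cumulated chain, in which C1-C4 rises to a double bond while C2-C4 drops to a single bond. No hydrogen changes its place. The labelled reaction is `[H]/N=[C:5]1/N[CH:2]=[CH:4]/[C:1]1=[N:9]\[H]>>[H]/N=[C:5]1/N[CH:2]1[CH:4]=[C:1]=[NH:9]`.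

What would one expect from these structures alone? A forecaster reasoned that both parts of the product are costly and that the reactant is the better delocalised species. It reasoned that the step should therefore run against the energy gradient, and it expected a transition state close to the product in character. On the sequence, the forecaster thought that C5-C1 would be the weak link and that its lengthening would start the motion. It argued that C5 could reach C2 only once the ring had opened enough, so it expected two recognisable stages through one saddle point. The forecaster judged that the loss of conjugation and the unfavourable character of such a shift should make the barrier large, and it committed itself to a value.

Two conventions are needed for following the path. For the energies, unless something else is named, an energy here is an electronic energy at B3LYP-D3(BJ)/def2-SVP in the gas phase, and a barrier is counted from the minimum at the reactant end of the path. For the electronic descriptors, the charges are IAO charges and the bond orders are of Wiberg's kind, in the IAO basis.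

The place to look at near the reactant end is the pair of bonds at C5, the old one to C1 and the new one to C2. In the calculation, 26% into the stretch of the path in which the bonds change, the electronic energy at B3LYP-D3(BJ)/def2-SVP in the gas phase stands at 53.1 kcal/mol above the minimum at the reactant end of the path; C5-C2 is 2.25 Å long (bond order 0.03), C5-C1 is 2.17 Å long (0.58).

The next thing to look at is the top of the profile, again through the same two contacts of C5. There, 64% into that stretch the energy stands at 95.4 kcal/mol; C5-C2 is 2.06 Å long (bond order 0.41), C5-C1 is 2.65 Å long (0.09). This point is the saddle point itself, and its height is a barrier in electronic energy above the minimum at the reactant end of the path at B3LYP-D3(BJ)/def2-SVP in the gas phase that comes to 95.4 kcal/mol. A single-point energy on the same geometries yields a barrier in electronic energy above the minimum at the reactant end of the path at ωB97M-V/def2-TZVP//B3LYP-D3(BJ)/def2-SVP in the gas phase that comes to 99.4 kcal/mol. As to the height, the blind forecast of 50.0 kcal/mol for the barrier in electronic energy above the minimum at the reactant end of the path at B3LYP-D3(BJ)/def2-SVP in the gas phase was 45.4 kcal/mol too low.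

Where the two bonds at C5 stand relative to each other is a separate question, and the computed bond orders along the path settle it: the blind forecast that C5-C1 would change before C5-C2 along the path holds: along the path C5-C2 lags behind C5-C1. The forecast that the transition state would be late holds: judged by how far the bond changes have come, the transition state is late. Concerning the shape of the profile as a whole, the forecast that the path would run in two stages does not hold: the path runs in one stage.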